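Every bond in these molecules survives the step, and each molecule ends with the same connections it began with. The step, each time, is the passage of two joined aromatic rings through one plane. An exam answer on such a step starts from the axis: name the atoms flanking it on each ring, pair them across the axis, and note which group elsewhere in the molecule travels along. The source of geometries and energies is the neural network potential OrbMol v2. The three structures follow in turn, each with its axis, its flanking atoms and its twist along the path.

The first is `O=C(NC1CCCCC1)c1o[c:4](-[c:7]2ccc(Cl)cc2Cl)[c:8](-[c:2]2[cH:1]cc(Cl)c[c:5]2[Cl:3])[n:6]1`, compound P. Its core is an oxazole ring with a cyclohexyl amide on the carbon between the ring oxygen and N6. The ring turning on C2-C8 is a dichlorophenyl ring, and a second ring of the same pattern sits on the neighbouring oxazole carbon. Around C2-C8 of compound P, C5 bears a chlorine, C1 bears a hydrogen, C4 bears an aryl ring and N6 is bare. Going through the plane brings C5 of compound P past N6 and C1 past C4, and where C5 of compound P passes N6, the nearest approach is Cl3···N6 at 2.92 Å. At the outset the twist about C2-C8 of compound P is about 55°, at the top 3°, at the finish about 55°. The group joined through C4-C7 of compound P turns as well.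

The second is `O=C(c1c(Cn2cncn2)[c:11](-[c:15]2ccc(Br)cc2)[n:10](-[c:14]2[cH:12]cc(Cl)c[c:13]2Cl)[n:16]1)N1CCCCCC1`, compound Q. A pyrazole ring holds the axis at N10, and the ring turning on N10-C14 is again a dichlorophenyl ring. The pyrazole also carries a bromophenyl ring, a triazolylmethyl group on its middle carbon, and, on the carbon bonded to N16, a carbonyl group joined to the nitrogen of an azepane ring. Next to the axis of compound Q, C13 bears a chlorine, C12 bears a hydrogen, C11 bears an aryl ring and N16 is bare. In the flat form of compound Q C11 lines up with C12, and N16 with C13. On the edge where C11 of compound Q faces C12, the closest contact at the top is C15···H12 at 2.20 Å. The twist of one ring against the other of compound Q goes from about 70° at the outset to 0° at the top and to about 75° at the finish. C11-C15 of compound Q turns as well on the way.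

The third is `Cc1cc[cH:20][c:19](-[n:21]2[c:17](=S)[nH]n[c:24]2-[c:22]2ccccc2C)[c:18]1C`, compound R. Its axis N21-C19 links a triazole-thione ring, with one ring nitrogen carrying hydrogen, to a methyl-substituted benzene ring with a second methyl group on the carbon beyond C18. The aryl ring on the triazole has its own methyl group on the carbon next to C22. Next to the axis of compound R, C17 bears a sulfur substituent, C24 bears an aryl ring, C20 bears a hydrogen and C18 bears a methyl group. Going through the plane brings C24 of compound R past C20 and C17 past C18. Where C24 of compound R passes C20, the nearest approach is C22···H20 at 2.15 Å. The twist of one ring against the other of compound R reads 9° at the top, against about 65° at the outset and about 70° at the finish. The group joined through C22-C24 of compound R turns as well.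

With the three sets of edges side by side, how do the barriers rank? Numbers mean electronic energy, gas phase, with barriers from the starting minimum. The calculation gives a 5.3 kcal/mol barrier for compound P. One starting conformer of each molecule was followed. End minus start of compound P is 0.8 kcal/mol, too little to call one the lower. Following the second path yields a barrier of 11.9 kcal/mol for compound Q. The second minimum of compound Q sits 1.6 kcal/mol above the first. The third path requires a 32.7 kcal/mol barrier for compound R. End minus start of compound R is 0.0 kcal/mol, too little to call one the lower. From the lowest barrier to the highest the order is compound P, compound Q, compound R. Those three values span the oxazole, pyrazole and triazole cores drawn above. These are different molecules, so a gap in barrier need not come from the axis alone. Compounds P and Q share a dichlorophenyl ring on the axis, while compound R carries methyl groups there and a sulfur on the azole side. In each molecule one way over the top was computed, and more may exist. Each path here follows the axis named at its drawing, with the flanking groups listed there. The potential was fitted to reproduce ωB97M-V/def2-TZVPD.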